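`C=C/[CH:9]=[CH:4]\[CH:5]=[CH:7]/[CH2:6]c1ccc([N+](=O)[O-])cc1>>C=C[CH2:9]/[CH:4]=[CH:5]\[CH:7]=[CH:6]\c1ccc([N+](=O)[O-])cc1`

`C=C/[CH:9]=[CH:4]\[CH:5]=[CH:7]/[CH2:6]C(F)(F)F>>C=C[CH2:9]/[CH:4]=[CH:5]\[CH:7]=[CH:6]\C(F)(F)F`

One class holds both reactions shown: taken from left to right as drawn, either one is a [1,5]-sigmatropic hydrogen shift.

Both reactions are built on one open chain of seven carbon atoms, and in both the unlabelled end of that chain is a terminal alkene unit attached to C9. On the left-hand side of each reaction, C4-C9 and C7-C5 are double bonds, and C6 is a saturated carbon that carries H6, one further hydrogen and the varied group. On the right-hand side of each reaction, C9 is the saturated carbon, carrying the former H6 and one further hydrogen, while C6 is an alkene carbon with a single hydrogen. The H6-C9 bond is new on the right-hand side, and the H6-C6 bond is gone. C6-C7 and C5-C4 rise to double bonds; C7-C5 and C4-C9 drop to single bonds. The one group that is changed stands on C6. In the 4-nitrophenyl member it is a benzene ring joined to C6 through one ring carbon, with a nitro group on the ring carbon opposite. In the trifluoromethyl member it is a carbon bearing three fluorine atoms, joined to C6 through that carbon. On the left-hand side, the group is attached to the atom that holds H6. On the right-hand side, it is attached to the same atom, now a member of the C6-C7 double bond. On each side it sits on an atom whose bonds change, and three atoms, C7, C5 and C4, lie between C6 and C9.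

What is compared throughout is the electronic reaction energy in the gas phase; for both members the reaction energy is taken between the reactant and the product, each at its lowest located minimum, right-hand side less left-hand side; the same structures, those optimised at B3LYP-D3(BJ)/def2-SVP, are used at both levels; which member has the lower, that is the more negative, reaction energy is said only for differences above 1.0 kcal/mol.

Taken at B3LYP-D3(BJ)/def2-SVP, the reaction energy is 0.6 kcal/mol in the 4-nitrophenyl member's case and 7.8 kcal/mol in the trifluoromethyl member's: the 4-nitrophenyl member is lower in reaction energy by 7.2 kcal/mol.

At B3LYP-D3(BJ)/def2-TZVP, 0.5 kcal/mol is computed as the reaction energy of the 4-nitrophenyl member, 7.1 kcal/mol as that of the trifluoromethyl member: the 4-nitrophenyl member is lower in reaction energy by 6.6 kcal/mol.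

On paper, the trifluoromethyl member's reaction forwards and the 4-nitrophenyl member's backwards add up to an exchange, whose energy is the trifluoromethyl member's reaction energy less the 4-nitrophenyl member's.

On going from B3LYP-D3(BJ)/def2-SVP to B3LYP-D3(BJ)/def2-TZVP the reaction energy of the 4-nitrophenyl member shifts by -0.1 kcal/mol, the one of the trifluoromethyl member by -0.7 kcal/mol; with its sign, the difference is +7.2 kcal/mol before and +6.6 kcal/mol after the change, 0.6 kcal/mol apart.

In this class, where 146 pairs of 105 reactions are counted, the median sizes are 0.4 kcal/mol for the shift of a reaction energy and 0.3 kcal/mol for the change of a difference; in eight pairs out of ten the change stays at 0.6 kcal/mol or less; a lower member can be named at B3LYP-D3(BJ)/def2-SVP in 81 pairs: at B3LYP-D3(BJ)/def2-TZVP the same member is lower in 66, the other in none, and the call is too close in 15; this pair was itself counted.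

For one more pair from the class, the difference at B3LYP-D3(BJ)/def2-SVP serves as the estimate at B3LYP-D3(BJ)/def2-TZVP, to within 0.6 kcal/mol eight times out of ten; of the 81 ranked pairs the ranking survives in 66; for a single reaction energy the median shift is 0.4 kcal/mol, above the difference's 0.3 kcal/mol yet under two times that; what is measured is the change of level, not the error of either level.

This pair's own difference changes by 0.6 kcal/mol between the two settings, within the rule's 0.6 kcal/mol; at B3LYP-D3(BJ)/def2-SVP as at B3LYP-D3(BJ)/def2-TZVP, the lower reaction energy belongs to the 4-nitrophenyl member.

How often such an estimate holds was counted on some computed cases of the class; for further cases it may hold less often.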